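Two small molecules meet here, and a chemist can read the groups on their reacting atoms straight off the drawing: `N[C:4](=O)[O:9]O.C/[CH:6]=[CH:3]/C>>C[C@H:6]([C:4](N)=O)[C@H:3](C)[O:9]O`. A carbon-carbon bond forms, a carbon-oxygen bond forms, a carbon-oxygen bond breaks and a carbon-carbon double bond becomes a single bond: this pattern the step shares with the other members of its class, steps that start from two molecules, all from a public data set, all recomputed alike. For the class it counts which bonds change and which of them share an atom, nothing else in the molecules; no member has more than 10 non-hydrogen atoms. On the peroxide side, C4 is a carbonyl carbon that carries an amino group, a doubly bonded oxygen and O9. O9 is joined in turn to a hydroxyl group through an oxygen-oxygen bond. The other molecule is a four-carbon alkene, with its double bond C3-C6 drawn trans. C3 and C6 each carry one methyl group and one hydrogen. Neither molecule contains a ring as drawn, neither carries a formal charge, and between them they hold nine non-hydrogen atoms. The peroxide is split at C4-O9 and its two fragments add across the alkene. C4-O9 breaks, C6-C4 forms, C3-O9 forms, and C3-C6 drops to a single bond. At the saddle point the reacting atoms C3, C6, C4 and O9 form a ring of four atoms. In the product, C6 bears an amide group through the new bond to C4, and C3 bears a hydroperoxy group through the new bond to O9. Both C3 and C6 are drawn as stereocentres. The geometries come from B3LYP-D3(BJ)/def2-SVP; the barriers, electronic energies in the gas phase, count from the separated molecules. Between B3LYP/def2-SVP and B3LYP-D3(BJ)/def2-SVP this step's barrier moves by -6.5 kcal/mol: from 55.9 kcal/mol to 49.4 kcal/mol. Its class, 179 steps computed alike, has a median of -6.4 kcal/mol for that change, with eight of ten from -8.1 kcal/mol to -5.2 kcal/mol: this step lies inside that span. A next step of this class computed alike: its barrier at B3LYP/def2-SVP plus the class's median, give or take 1.7 kcal/mol, is what to expect at B3LYP-D3(BJ)/def2-SVP: it held in eight of ten or more of these steps. Left as it stands, this step's 55.9 kcal/mol at B3LYP/def2-SVP lies 6.5 kcal/mol from its barrier at B3LYP-D3(BJ)/def2-SVP; once the median is added the distance is 0.1 kcal/mol (the sum: 49.5 kcal/mol): within the allowance. The 179 steps counted include this step.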